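In `O=[C:5]1[CH2:4][C@:6](c2ccccc2)(c2ccccc2F)[O:2]1>>O=[C:5]=[O:2].Fc1ccccc1[C:6](c1ccccc1)=[CH2:4]`, which bonds are made and broken, and what can I take from its barrier for a next step of the same class?

Two bonds have to break, C4-C5 and C6-O2. Two others, C4-C6 and O2-C5, remain, and each rises to a double bond. As drawn, from left to right, this step is a loss of carbon dioxide from a beta-lactone ([2+2] cycloreversion to an alkene).

Now read the reactant, `O=[C:5]1[CH2:4][C@:6](c2ccccc2)(c2ccccc2F)[O:2]1`, atom by atom. Its four-membered ring runs O2, C5, C4, C6 and back to O2. C5 carries a carbonyl oxygen outside the ring, and O2 links C5 to C6, which makes the ring a cyclic ester. C4 is a methylene carbon, with two hydrogens and ring bonds to C5 and C6. C6 has four different neighbours: O2, C4, a phenyl group and a fluorophenyl group, and the drawing fixes its configuration. The fluorine stands on the ring carbon next to the one joined to C6, and the phenyl group carries no substituent. The two aryl rings appear unchanged on both sides of the arrow.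

The two breaking bonds lie opposite each other in the ring, and the ring splits into two fragments: C5 with O2 and the carbonyl oxygen, and C4 with C6. The new molecules are `O=[C:5]=[O:2]`, carbon dioxide, whose carbon C5 now bears two double-bonded oxygens, and `[CH2:4]=[C:6](c1ccccc1)c1ccccc1F`, an alkene whose C6 now bears both aryl groups and a double bond to C4, a methylene end. C6 has three neighbours there, and the configuration drawn in the reactant is gone.

On geometries from B3LYP-D3(BJ)/def2-SVP throughout: electronic energies in the gas phase, with barriers from the reactant at its lowest located minimum. This step's barrier reads 29.7 kcal/mol at B3LYP-D3(BJ)/def2-SVP and 25.3 kcal/mol at B3LYP-D3(BJ)/def2-TZVP, a move by -4.4 kcal/mol. Of its class 166 steps are computed alike: for them that move has a median of -3.1 kcal/mol, and eight of ten lie between -3.9 kcal/mol and -2.3 kcal/mol: this step lies under the lower end of that span. For a next step of this class computed alike: add the class's median to the barrier at B3LYP-D3(BJ)/def2-SVP and allow for 0.8 kcal/mol: so near the sum came to the barrier at B3LYP-D3(BJ)/def2-TZVP in eight of ten or more of these steps. Tried on this step: 26.6 kcal/mol expected, 25.3 kcal/mol found at B3LYP-D3(BJ)/def2-TZVP: off by 1.3 kcal/mol, outside the allowance. B3LYP-D3(BJ)/def2-TZVP puts this step's barrier too low: on the same geometries ωB97M-V/def2-TZVP gives 36.8 kcal/mol.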